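Start with the bonds that have to be made and broken, and read them off by their atom labels in this reaction: `CNC(=O)[C@@H]1C[C@@H:4]2[C:1](C(=O)OC)=[CH:5][C@H:9]1[C:3](=O)[O:2]2>>CNC(=O)[C@@H]1C[CH:4]=[C:1](C(=O)OC)[CH:5]=[CH:9]1.O=[C:3]=[O:2]`. The step drawn here, read from left to right, is a retro-Diels-Alder loss of carbon dioxide from the bicyclic adduct of a 2-pyrone and an alkene. Which bonds are gone on the right-hand side? C9-C3 breaks, and C4-O2 breaks. Which are new? Between atoms that were apart, you find none: every change of the other kind lies between atoms already joined. C9-C5 rises to a double bond, C1-C4 rises to a double bond, and O2-C3 rises to a double bond, while C5-C1 drops to a single bond.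

What is the molecule on the left? It is a bicycle: a six-membered carbon ring spanned by a lactone bridge of two atoms. Follow that bridge: C9 carries the carbonyl carbon C3, C3 carries its carbonyl oxygen and O2, and O2 is attached to C4. What sits at the reacting atoms? C1 carries the methyl ester group, and C5 carries one hydrogen, as do C4 and C9. C4 has the ring methylene group as its further neighbour, and C9 has the ring carbon that bears the methylamide group.

And on the right? One molecule is carbon dioxide, with C3 between O2 and the former carbonyl oxygen. The other is a cyclohexadiene, a six-membered carbon ring that bears the methyl ester group and the methylamide group. C4 and C9 are stereocentres in the reactant as drawn, and alkene carbons in the diene as drawn.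

The comparison is of electronic energies in the gas phase; both levels are run on one set of geometries, from B3LYP-D3(BJ)/def2-SVP; each reaction energy is taken between the separate, relaxed molecules of the two sides. For this step the calculation gives a reaction energy of -3.6 kcal/mol at B3LYP-D3(BJ)/def2-SVP and of -2.9 kcal/mol at ωB97M-V/def2-TZVP; the shift is +0.7 kcal/mol. For this class (384 counted steps), the median shift is +1.5 kcal/mol, with eight of ten between +0.7 kcal/mol and +2.7 kcal/mol; this step, one of those counted, lies at the lower end of that span. Given a further step of the class, the reaction energy at ωB97M-V/def2-TZVP is estimated as the one at B3LYP-D3(BJ)/def2-SVP plus 1.5 kcal/mol, allowing 1.2 kcal/mol (how far the span above reaches from its median); it is the shift's spread that the margin measures: how near either level comes to the true value is another matter. For this step the rule yields -3.6 kcal/mol plus 1.5 kcal/mol, that is -2.1 kcal/mol; the calculation at ωB97M-V/def2-TZVP has -2.9 kcal/mol, a gap of 0.8 kcal/mol, inside the margin.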